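A: Start from the drawn structure, `[H]/N=[c:6]1\[o:9][cH:1][n:8][n:3]1C`. The ring has five members: O9, C1, N8, N3 and C6. C6 carries an imine nitrogen outside the ring, with its hydrogen. N3 carries a methyl group. C1 carries only a hydrogen and lies between O9 and N8.

B: And the products?

A: Two fragments, `C[N:3]=[N+:8]=[CH-:1]` and `N=[C:6]=[O:9]`. C1, N8 and N3 leave as one chain, with the methyl group still on N3. C6 and O9 leave with the imine nitrogen.

B: Then two ring bonds have to go. Which ones?

A: N3-C6 breaks and C1-O9 breaks. C6-O9 rises to a double bond in the small fragment, and N3-N8 rises to a double bond in the chain. In the chain a formal negative charge is drawn on C1 and a formal positive charge on N8.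

B: What do the reacting atoms look like at the saddle point?

A: They form a ring of five atoms there: the same five atoms, with two of the links opening in the same step.

B: No new bond forms between the fragments, then. How high is the climb, and how much does the number depend on the level that is asked? And where does the product side lie?

A: One convention before any energy: barriers are counted from the minimum at the reactant end of the path; unless something else is named they are given in electronic energy, in the gas phase, at B3LYP-D3(BJ)/def2-SVP. The saddle point and the minima on both sides were optimised there, and every other level is a single point on those structures.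

B: Go through the levels one after another.

A: For the cleavage of this ring, the barrier in electronic energy above the minimum at the reactant end of the path in the gas phase, always with the saddle point and the minima on both sides as optimised at B3LYP-D3(BJ)/def2-SVP, comes to 61.0 kcal/mol at B3LYP-D3(BJ)/def2-SVP, 61.0 kcal/mol at B3LYP/def2-SVP, 66.4 kcal/mol at M06-2X/def2-TZVP and 66.8 kcal/mol at ωB97M-V/def2-TZVP.

B: Now the reaction energies, in the same order.

A: At the level of the geometries the calculation finds a reaction energy of 47.3 kcal/mol in electronic energy between the minima at the two ends of the path at B3LYP-D3(BJ)/def2-SVP in the gas phase. Next comes a reaction energy of 45.7 kcal/mol in electronic energy between the minima at the two ends of the path at B3LYP/def2-SVP//B3LYP-D3(BJ)/def2-SVP in the gas phase. The third level yields a reaction energy of 51.3 kcal/mol in electronic energy between the minima at the two ends of the path at M06-2X/def2-TZVP//B3LYP-D3(BJ)/def2-SVP in the gas phase, and the fourth a reaction energy of 52.6 kcal/mol in electronic energy between the minima at the two ends of the path at ωB97M-V/def2-TZVP//B3LYP-D3(BJ)/def2-SVP in the gas phase.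

B: Back to the barrier. How does each level shift it against the level of the geometries?

A: In the computed numbers, going from B3LYP-D3(BJ)/def2-SVP to B3LYP/def2-SVP//B3LYP-D3(BJ)/def2-SVP, in electronic energy in the gas phase, moves the barrier, counted from the minimum at the reactant end of the path, by 0.0 kcal/mol, which counts as about the same.

B: And the two others?

A: For the third level, going from B3LYP-D3(BJ)/def2-SVP to M06-2X/def2-TZVP//B3LYP-D3(BJ)/def2-SVP, in electronic energy in the gas phase, raises the barrier, counted from the minimum at the reactant end of the path, by 5.4 kcal/mol. For the fourth, going from B3LYP-D3(BJ)/def2-SVP to ωB97M-V/def2-TZVP//B3LYP-D3(BJ)/def2-SVP, in electronic energy in the gas phase, raises the barrier, counted from the minimum at the reactant end of the path, by 5.8 kcal/mol.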